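Let us put the drawing on the board before anything else: `C[C:1](C)=[CH:2][NH:9][CH:8]=O>>[H]/[N:9]=[CH:2]/[C:1](C)(C)[CH:8]=O`.

The forecaster thought of this as an intramolecular shift of the formyl group from nitrogen to carbon. We can read the bookkeeping straight off the two structures. On the left, C8 is bonded to N9, N9 to C2, and C2 is double-bonded to C1, which carries two methyl groups. On the right, C8 sits on C1, and C1 now holds three carbon neighbours besides C2. C1-C8 forms and N9-C8 breaks. N9-C2 rises to a double bond and C1-C2 drops to a single bond. The reacting atoms N9, C2, C1 and C8 form a ring of four atoms at the transition state.

Let us follow the forecaster's reasoning from there. The forecaster pictured a concerted sigmatropic shift, with C1 as the internal nucleophile and C8 as the electrophile. The forecaster reasoned that a concerted shift across a four-membered array would be orbitally disfavored. It argued that this should push the barrier up. The forecaster expected the two methyl groups on C1 to take a part of that back. They would make the carbon end a better nucleophile, and they should help with positive character developing there. The forecaster settled on one figure for the barrier from these effects.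

The forecaster reasoned that the reactant enjoyed an amide-type conjugation that the product would lack. It concluded that the product should be somewhat less stable than the reactant. The forecaster concluded that the transition state would be central in bond-order terms. For the two bonds that form and break, it guessed one length each, with N9-C8 a little shorter than C1-C8.

Now we turn to the calculation. What follows is electronic energy at ωB97M-V/def2-TZVP on geometries from B3LYP-D3(BJ)/def2-SVP in the gas phase wherever nothing else is named, with each barrier counted from the minimum at the reactant end of the path.

How high is the climb? The calculation gives a 68.4 kcal/mol barrier in electronic energy above the minimum at the reactant end of the path at ωB97M-V/def2-TZVP//B3LYP-D3(BJ)/def2-SVP in the gas phase. The blind forecast of 42.0 kcal/mol for the barrier in electronic energy above the minimum at the reactant end of the path at ωB97M-V/def2-TZVP//B3LYP-D3(BJ)/def2-SVP in the gas phase lies 26.4 kcal/mol under the calculated value.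

The energy change of the whole step comes to a reaction energy of 11.4 kcal/mol in electronic energy between the minima at the two ends of the path at ωB97M-V/def2-TZVP//B3LYP-D3(BJ)/def2-SVP in the gas phase. We look at the shape of the profile as well, and the path has a single stage.

Now for the geometry, and we take the new bond to begin with. The optimised structure has C1-C8 at 2.05 Å at the transition state. The forecast of 2.05 Å for C1-C8 is exactly the calculated value and counts as a hit. The finished bond stands at C1-C8 at 1.53 Å at the product end of the path.

We move over to the breaking bond, which has N9-C8 at 1.37 Å at the reactant end of the path, then N9-C8 at 1.61 Å at the transition state. The forecast of 1.95 Å for N9-C8 is 0.34 Å longer than the calculated value.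

Lengths give us one yardstick, and we want a second one. By bond order is meant the Wiberg bond order in the IAO basis, by charge the IAO charge, at B3LYP-D3(BJ)/def2-SVP. The two bonds we have just measured carry a bond order of 0.43 for C1-C8 at the transition state and a bond order of 0.73 for N9-C8. Along the chain from N9 to C1 we read a bond order of 1.59 for N9-C2 and a bond order of 1.21 for C1-C2.

While we are at the board, let us write the charges in pairs. For the receiving carbon we write C1 with a charge of 0.04 e at the reactant end of the path, then C1 with a charge of -0.10 e at the transition state. The forecaster's guess that positive character would develop at C1 does not hold. For the migrating carbon we write C8 with a charge of 0.30 e at the reactant end of the path, then C8 with a charge of 0.27 e at the transition state. For the nitrogen we write N9 with a charge of -0.31 e at the reactant end of the path, then N9 with a charge of -0.28 e at the transition state.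

Now we ask how far the bonds have come. C1-C8 has made 45% of its change in bond order, and N9-C8 has made 40% of its change in bond order. Along the path C1-C8 and N9-C8 change together. The two forming and breaking bonds have made 42% of their change in bond order on average at the transition state, and we note a synchronicity of 0.94 at the transition state.

That leaves the look of the saddle point. The blind forecast that the transition state would be central holds: this is a central transition state.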